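Look at what sits on the reacting atoms before you think about anything else. In `C/[CH:2]=[N+:7](/C)[O-:9]`, C2 bears a methyl group and is double-bonded to N7. N7 carries its own methyl group and O9, the atom with the formal negative charge. In `C/[CH:1]=[CH:8]/C(F)(F)F`, C1 and C8 are joined by the double bond, C1 bears a methyl group and C8 bears the trifluoromethyl group.

Which bonds can form? C2 can bond to C1 while O9 bonds to C8, as drawn here: `C/[CH:2]=[N+:7](/C)[O-:9].C/[CH:1]=[CH:8]/C(F)(F)F>>C[C@@H:2]1[N:7](C)[O:9][C@H:8](C(F)(F)F)[C@H:1]1C`. Or C2 can bond to C8 while O9 bonds to C1: `C/[CH:2]=[N+:7](/C)[O-:9].C/[CH:1]=[CH:8]/C(F)(F)F>>C[C@@H:2]1[N:7](C)[O:9][C@@H:1](C)[C@@H:8]1C(F)(F)F`. Either way two bonds form and a five-membered ring closes. Each way comes in an endo and an exo form, with methyl as the reference group on the alkene. You have four paths, then: the endo and exo methyl-bearing carbon at carbon paths, and the endo and exo methyl-bearing carbon at oxygen paths.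

What would you expect from these structures? The forecaster reasoned that the trifluoromethyl group would make the alkene electron-poor. The forecaster argued that the filled orbital of the nitrone should donate into the empty orbital of the alkene. That empty orbital was thought to have its larger coefficient on C1. The forecaster mistook C2 for the nucleophilic end, which in a nitrone is the oxygen, and concluded that C2 should bond to C1 and O9 should bond to C8. The forecaster thought that the methyl group on C2 would sit more comfortably beside the small methyl group on C1 than beside the large trifluoromethyl group on C8. The forecaster reasoned that the endo form would bring a substituent too close to the methyl group on N7. The forecaster judged that the choice of ends would weigh more than the choice of endo or exo. The barriers should then rise from the exo methyl-bearing carbon at carbon path through the endo methyl-bearing carbon at carbon path and the exo methyl-bearing carbon at oxygen path to the endo methyl-bearing carbon at oxygen path.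

Now the barriers. The setting, unless another is named: electronic energy, ωB97M-V/def2-TZVP//B3LYP-D3(BJ)/def2-SVP, the gas phase, with a barrier measured from the separated molecules. The blind forecast that the barriers would rise in the order the exo methyl-bearing carbon at carbon path, the endo methyl-bearing carbon at carbon path, the exo methyl-bearing carbon at oxygen path and the endo methyl-bearing carbon at oxygen path does not hold: in rising order of the barrier in electronic energy above the separated molecules at ωB97M-V/def2-TZVP//B3LYP-D3(BJ)/def2-SVP in the gas phase: the exo methyl-bearing carbon at oxygen path, 10.9 kcal/mol; the endo methyl-bearing carbon at oxygen path, 15.0 kcal/mol; the endo methyl-bearing carbon at carbon path, 16.3 kcal/mol; the exo methyl-bearing carbon at carbon path, 17.8 kcal/mol.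

How far apart are the reacting atoms at each saddle point? The two new bonds measure 2.14 Å for C2-C1 and 2.12 Å for O9-C8 at the transition state of the endo methyl-bearing carbon at carbon path. Next you have 2.27 Å for C2-C8 and 2.03 Å for O9-C1 at the transition state of the endo methyl-bearing carbon at oxygen path. The exo forms show 2.21 Å for C2-C8 and 2.04 Å for O9-C1 at the transition state of the exo methyl-bearing carbon at oxygen path, and 2.16 Å for C2-C1 and 2.12 Å for O9-C8 at the transition state of the exo methyl-bearing carbon at carbon path.

Distances are one measure; what about the bonding itself? By bond order is meant the Wiberg bond order in the IAO basis, at B3LYP-D3(BJ)/def2-SVP. On that measure, C2-C1 has made 44% of its change in bond order at the transition state of the endo methyl-bearing carbon at carbon path, and O9-C8 has made 35% of its change in bond order. In the exo form of the same pairing, C2-C1 has made 43% of its change in bond order at the transition state of the exo methyl-bearing carbon at carbon path, and O9-C8 has made 35% of its change in bond order. Turn to the other pairing of the ends. There, C2-C8 has made 36% of its change in bond order at the transition state of the endo methyl-bearing carbon at oxygen path, and O9-C1 has made 41% of its change in bond order. Its exo form has this: C2-C8 has made 38% of its change in bond order at the transition state of the exo methyl-bearing carbon at oxygen path, and O9-C1 has made 40% of its change in bond order. O9-C1 and C2-C8 are about equally far along at the transition state of the exo methyl-bearing carbon at oxygen path, and at the transition state of the endo methyl-bearing carbon at oxygen path, O9-C1 and C2-C8 are about equally far along. The transition state is early in all four paths.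

Now set the two paths that join C2 to C8 side by side. They make the same two bonds and go by different names. The barrier in electronic energy above the separated molecules at ωB97M-V/def2-TZVP//B3LYP-D3(BJ)/def2-SVP in the gas phase of the endo methyl-bearing carbon at oxygen path lies 4.1 kcal/mol above that of the exo methyl-bearing carbon at oxygen path. The exo methyl-bearing carbon at oxygen path is favoured over the endo methyl-bearing carbon at oxygen path, of the paths computed.

What about the two paths that join C2 to C1? The barrier in electronic energy above the separated molecules at ωB97M-V/def2-TZVP//B3LYP-D3(BJ)/def2-SVP in the gas phase of the endo methyl-bearing carbon at carbon path lies 5.4 kcal/mol above that of the exo methyl-bearing carbon at oxygen path. The barrier in electronic energy above the separated molecules at ωB97M-V/def2-TZVP//B3LYP-D3(BJ)/def2-SVP in the gas phase of the exo methyl-bearing carbon at carbon path lies 6.9 kcal/mol above that of the exo methyl-bearing carbon at oxygen path.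

Now the reaction energies. In rising order of the reaction energy in electronic energy between the separate, relaxed molecules of the two sides at ωB97M-V/def2-TZVP//B3LYP-D3(BJ)/def2-SVP in the gas phase: the exo methyl-bearing carbon at oxygen path, -35.7 kcal/mol; the endo methyl-bearing carbon at oxygen path, -34.2 kcal/mol; the endo methyl-bearing carbon at carbon path, -32.9 kcal/mol; the exo methyl-bearing carbon at carbon path, -31.8 kcal/mol. Does the reaction energy go along with the barrier here?

Among the four paths, the reaction energy between the separate, relaxed molecules of the two sides rises with the barrier in electronic energy above the separated molecules at ωB97M-V/def2-TZVP//B3LYP-D3(BJ)/def2-SVP in the gas phase.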